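What barrier does the step `N[CH:7]1N[C:6]1(O)[OH:1].C[CH:4]=[CH2:2]>>C[CH:4]([CH3:2])[CH:7](N)N[C:6](O)=[O:1]` have in two kinds of calculation, where does it stand among the steps of its class, and what is to be allowed for on a next step of that class?

One molecule, `N[CH:7]1N[C:6]1(O)[OH:1]`, is an aziridine: a drawn ring of three atoms, made of C6, C7 and a nitrogen that bears a hydrogen. C7 carries an amino group and a hydrogen. C6 carries two hydroxyl groups, and the oxygen of one of them is O1, which bears H1. The other molecule, `[CH2:2]=[CH:4]C`, is propene. Its double bond joins C4, which carries a methyl group and a hydrogen, to C2, a methylene end.

What is called its class here: steps of two public data sets, computed anew, whose bonds form, break and change in order between the same elements and in the same pattern as this one's.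

Two bonds form and two break. H1 passes from oxygen to carbon: the O1-H1 bond breaks and the C2-H1 bond forms. The C7-C6 bond breaks, which opens the aziridine, and the C7-C4 bond forms, which joins the two molecules by a new carbon-carbon bond. C6-O1 rises to a double bond, and C4-C2 drops to a single bond. The reacting atoms make up a ring of six atoms at the saddle point, in the order O1, H1, C2, C4, C7, C6. The nitrogen of the aziridine keeps its bonds to C6 and C7, and it now links these two carbons as an open chain. In the product, `C[CH:4]([CH3:2])[CH:7](N)N[C:6](=[O:1])O`, C4 bears two methyl groups, and C6 is the carbon of a carbamic acid group, with O1 as its carbonyl oxygen beside the remaining hydroxyl group.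

Gas phase, electronic energies, barriers from the separated molecules; the geometries come from B3LYP-D3(BJ)/def2-SVP. 42.8 kcal/mol at M06-2X/def2-TZVP, 42.5 kcal/mol at ωB97M-V/def2-TZVP: this step's barrier moves by -0.3 kcal/mol between the two. Eight of ten of the 68 steps of its class computed alike show a move between -1.1 kcal/mol and +1.4 kcal/mol, with a median of -0.3 kcal/mol: this step lies inside that span. A small median move, -0.3 kcal/mol: what counts on a next step of this class computed alike is the allowance, 1.7 kcal/mol around the barrier at M06-2X/def2-TZVP with the median added: it held in eight of ten or more of these steps. For this step too the sum came within the allowance: 42.5 kcal/mol, 0.0 kcal/mol from its barrier at ωB97M-V/def2-TZVP; without the median added the miss is 0.3 kcal/mol; this step is one of the 68 steps counted.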